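We start with what stands on the board. The diazo partner is `CC(=O)[CH:8]=[N+:5]=[N-:7]`: C8 carries an acetyl group and one hydrogen and is joined to N5, and N7 closes the chain. As drawn, N5 bears the positive formal charge and N7 the negative one. The alkene is `[CH2:6]=[C:4](C)CC(=O)OC`: C4 carries a methyl group and a methylene arm ending in the methyl ester, and C6 is a bare methylene end. We write the step with labels on the reacting atoms: `CC(=O)[CH:8]=[N+:5]=[N-:7].COC(=O)C[C:4](C)=[CH2:6]>>COC(=O)C[C@@:4]1(C)[C@@H:8](C(C)=O)[N:5]=[N:7][CH2:6]1`.

As drawn, from left to right, this step is a 1,3-dipolar cycloaddition of a diazo compound to an alkene.

Two bonds form, C8-C4 and N7-C6, and a ring of five atoms closes. C8-N5 drops to a single bond, and C4-C6 drops to a single bond. C4 ends up carrying four carbon neighbours. The transition state we follow is the s-trans one.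

What should the climb cost, judging from the structures alone? The forecaster reasoned that the acetyl group would stabilize the diazo compound and leave it less reactive. It reasoned that making a quaternary carbon at C4 would add a cost. The forecaster assumed the methyl group and the ester-bearing arm would get in the way of C8. It expected the s-trans form to give up some conjugation between the acetyl group and the dipole.

And the step as a whole? The forecaster reasoned that two pi bonds would give way to two sigma bonds. It thought the new ring and the lost stabilization of the diazo group would take back part of that gain, but the step should still be strongly exothermic.

Before we write any energy on the board, we fix the convention: unless the sentence names something else, read every energy as electronic energy at ωB97M-V/def2-TZVP on geometries from B3LYP-D3(BJ)/def2-SVP in the gas phase and every barrier as measured from the separated molecules. For this saddle point the calculation arrives at a barrier that comes to 19.1 kcal/mol in electronic energy above the separated molecules at ωB97M-V/def2-TZVP//B3LYP-D3(BJ)/def2-SVP in the gas phase. The blind forecast of 18.5 kcal/mol for the barrier in electronic energy above the separated molecules at ωB97M-V/def2-TZVP//B3LYP-D3(BJ)/def2-SVP in the gas phase was 0.6 kcal/mol too low, which counts as a hit.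

What do other levels say of the same saddle point? Keeping the structures of the saddle point and of the minima on both sides as B3LYP-D3(BJ)/def2-SVP gave them, the barrier in electronic energy above the separated molecules in the gas phase is 14.3 kcal/mol at B3LYP-D3(BJ)/def2-SVP, 19.0 kcal/mol at B3LYP-D3(BJ)/def2-TZVP, 22.5 kcal/mol at ωB97X-D/def2-TZVP and 19.1 kcal/mol at ωB97M-V/def2-TZVP. We write the gaps beside these figures: set against B3LYP-D3(BJ)/def2-SVP, B3LYP-D3(BJ)/def2-TZVP//B3LYP-D3(BJ)/def2-SVP raises the barrier, counted from the separated molecules, by 4.7 kcal/mol; both barriers are in electronic energy in the gas phase. On the next line of the board, set against B3LYP-D3(BJ)/def2-SVP, ωB97X-D/def2-TZVP//B3LYP-D3(BJ)/def2-SVP raises the barrier, counted from the separated molecules, by 8.2 kcal/mol; both barriers are in electronic energy in the gas phase.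

Last comes a solvent around the molecules: going from the gas phase to a conductor-like polarizable continuum model of acetonitrile at B3LYP-D3(BJ)/def2-SVP, in electronic energy, raises the barrier, counted from the separated molecules, by 3.2 kcal/mol. With the other model of the same solvent, going from the gas phase to the SMD (solvation model based on density) continuum model of acetonitrile at B3LYP-D3(BJ)/def2-SVP, in electronic energy, raises the barrier, counted from the separated molecules, by 2.5 kcal/mol. Then we change the solvent: going from the gas phase to a conductor-like polarizable continuum model of toluene at B3LYP-D3(BJ)/def2-SVP, in electronic energy, raises the barrier, counted from the separated molecules, by 1.8 kcal/mol. With its other model, going from the gas phase to the SMD (solvation model based on density) continuum model of toluene at B3LYP-D3(BJ)/def2-SVP, in electronic energy, raises the barrier, counted from the separated molecules, by 1.7 kcal/mol.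

Where does the step lead? We note a -17.9 kcal/mol reaction energy in electronic energy between the minima at the two ends of the path at B3LYP-D3(BJ)/def2-SVP in the gas phase. The path ends with a -26.0 kcal/mol reaction energy in electronic energy between the minima at the two ends of the path at ωB97M-V/def2-TZVP//B3LYP-D3(BJ)/def2-SVP in the gas phase. The calculation also has a -32.9 kcal/mol reaction energy in electronic energy between the separate, relaxed molecules of the two sides at ωB97M-V/def2-TZVP//B3LYP-D3(BJ)/def2-SVP in the gas phase. The blind forecast of -36.0 kcal/mol for the reaction energy in electronic energy between the separate, relaxed molecules of the two sides at ωB97M-V/def2-TZVP//B3LYP-D3(BJ)/def2-SVP in the gas phase was 3.1 kcal/mol too low.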